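Good, the board is clean, and we can start with the drawings. We put up the first reaction, `C[C:15](C[CH2:10][OH:1])=[O:13]>>C[CH:15](C[CH:10]=[O:1])[OH:13]`, and beside it the second reaction, `C[C:3](=O)[NH:14][C:12]#[C:9][NH2:4]>>[H]/[N:14]=[C:12](\[C-:9]=[NH2+:4])[C:3](C)=O`.

We begin with the left-hand drawing of the first reaction and read along its chain. A methyl group sits on the ketone carbon C15, and C15 carries the carbonyl oxygen O13. From C15 an unlabelled methylene group runs on to C10, another methylene carbon, which bears a hydroxyl group made of O1 and H1. H10 is one of the two hydrogens on C10. What goes in, then, is one small molecule of four carbons, with a ketone near one end of its chain and a primary alcohol at the other end.

Now the right-hand drawing. C15 carries the former H10 and a hydroxyl group made of O13 and the former H1, and C10 is an aldehyde carbon, doubly bonded to O1, with one hydrogen left on it. The two functions have traded places along the chain: where the ketone was we find a secondary alcohol, and where the primary alcohol was we find an aldehyde. Nothing has left the molecule and nothing has come in. The carbon chain is the same on both sides of the arrow, and only two hydrogens have moved.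

Bond by bond, C15-H10 forms and O13-H1 forms, and these are the two new bonds to hydrogen. C10-H10 breaks and O1-H1 breaks. C10-O1 rises to a double bond, and C15-O13 drops to a single bond. H10 goes from carbon to carbon, and H1 goes from oxygen to oxygen. The reacting atoms C10, H10, C15, O13, H1 and O1 form a ring of six atoms at the transition state. Each of those six atoms has a bond that changes.

The level is ωB97M-V/def2-TZVP on geometries from B3LYP-D3(BJ)/def2-SVP in the gas phase throughout; each barrier is counted from the minimum at the reactant end of the path. Zero-point and thermal terms come from a frequency calculation at B3LYP-D3(BJ)/def2-SVP, at 298.15 K. We go from the open chain on the left into that ring of six. From electronic energy to free energy, the first reaction's barrier in kcal/mol reads 59.8 (electronic energy), 55.1 (zero-point energy added), 54.4 (enthalpy), 56.3 (free energy, harmonic, 1 atm), 56.0 (free energy, low modes after Grimme, 1 M).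

The second reaction starts from a different sort of molecule. Its left-hand drawing opens with an acetyl group, a methyl group and a carbonyl oxygen on C3. C3 is bonded to N14, which carries one hydrogen, and these atoms make up an amide. N14 is bonded in turn to C12, and C12 is joined to C9 by a triple bond. C9 ends the chain with N4, an amino nitrogen bearing two hydrogens. What goes in is again one molecule: an amide nitrogen on one end of a carbon-carbon triple bond, an amino nitrogen on the other.

On the right-hand side the acetyl group stands on a new atom. C3 is bonded to C12, and the carbonyl group on C3 is now a ketone. N14 has kept its hydrogen and is doubly bonded to C12, and an imine stands there. C9 is drawn with a formal negative charge, N4 with a formal positive charge, and a double bond joins them. The left-hand drawing has no formal charges at all, so the pair on C9 and N4 is something new at the end.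

Counted by label, C3-C12 forms and N14-C3 breaks, one bond of each. N14-C12 rises to a double bond, N4-C9 rises to a double bond, and C12-C9 drops to a single bond. The acetyl group has thus moved from N14 to its neighbour C12. Three of the five named atoms form a ring at the transition state, namely C3, N14 and C12, and N4-C9 lies outside it. The two hydrogens on N4 and the one on N14 keep their places throughout. Starting from the amide on the left, the path runs into that ring of three. The second reaction's barrier in kcal/mol: electronic energy 55.8; with zero-point energy 54.7; enthalpy 53.9; free energy (harmonic, 1 atm) 56.2; free energy (low modes after Grimme, 1 M) 55.7.

Now we look from one drawing to the other. Both molecules are open chains with a carbonyl group, and in both reactions the atoms to the left of the arrow are the atoms to the right of it, rearranged into an isomer. The two differ in much else. In the first reaction two single hydrogens travel, and in the second reaction a whole acetyl group travels. The reacting ring has six atoms in the first reaction and three in the second reaction. The first reaction has carbon, oxygen and hydrogen in that ring; the second reaction has carbon and nitrogen in it, with a further carbon and nitrogen outside it. The first reaction ends with neutral atoms everywhere, while the second reaction ends with formal charges on two atoms. The first reaction swaps a ketone and an alcohol for an alcohol and an aldehyde; the second reaction swaps an amide and a triple bond for a ketone and two carbon-nitrogen double bonds. Each drawing has one molecule on the left of its arrow and one on the right.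

A move of the standard state from 1 atm to 1 M changes neither free-energy barrier: one species goes in and one saddle point comes out in each reaction. The low modes' treatment after Grimme moves the first reaction's barrier by -0.3 and the second's by -0.5 kcal/mol in the last step, apart from the standard state.

Looking along the changing bonds in both drawings, one or more of the bonds that form or break in the first reaction end at a hydrogen atom, in the second reaction none does; both start from one molecule and end as one; the two are paired because their electronic barriers lie within 5.0 kcal/mol, their heavy atoms within three, they share no molecule and are not of one class. In electronic energy the first reaction's barrier is the higher by 4.0 kcal/mol; in free energy (low modes after Grimme, 1 M) the two lie within 1.0 kcal/mol of each other: the gap has closed to within that mark. Step by step, the first reaction's barrier less the second's changes by -3.6 with zero-point energy, by +0.1 on the way to enthalpy, by -0.4 on the way to free energy and by +0.2 kcal/mol in the last step: together -3.7 kcal/mol, from +4.0 kcal/mol in electronic energy to +0.3 kcal/mol in free energy (low modes after Grimme, 1 M); a plus raises the first reaction's barrier against the second's. Of the four steps zero-point energy moves the gap most; among pairs of this kind (a hydrogen at the changing bonds in one reaction alone; both from one molecule to one) drawn as this one is, computed alike, in which one step leads at all, it is that step in 74 of every 100. Adding zero-point energy moves the first reaction's barrier by -4.7 and the second reaction's by -1.1 kcal/mol: the first reaction's step is the lower by 3.6 kcal/mol.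

In the hydroxy ketone on the board, C10-H10, which breaks, sits on the methylene carbon that carries the hydroxyl group, at the opposite end of the chain from the ketone carbon. The first reaction has eight modes above 2,500 cm-1 in the reactant and six at the saddle point; the second has six and six; in both the first count equals the number of bonds to hydrogen atoms; in the first reaction two bonds to hydrogen break, C10-H10 and O1-H1, and two such modes are missing at the saddle point; in the second reaction none breaks and none is missing. Taking the bonds to hydrogen and then everything else in both molecules, of the two zero-point steps the modes above 2,500 cm-1 give -9.5 in the first reaction and -0.4 kcal/mol in the second, 9.1 kcal/mol apart, the lower in the first reaction; all other modes together give +4.8 in the first and -0.7 kcal/mol in the second. Our pair has a hydrogen at the changing bonds of the first reaction alone, and the zero-point step is the lower where a hydrogen is among the atoms whose bonds form or break, as in 79 of 100 pairs of this kind; here every pair of the kind is counted, whichever step leads, and only the two zero-point steps are compared. The modes above 2,500 cm-1 are the stretches of the bonds to hydrogen; in the first reaction the two bonds to hydrogen that break have no such stretch at the saddle point, and these stretches' zero-point energy comes off the barrier; of the 9.1 kcal/mol that the modes above 2,500 cm-1 put between the two zero-point steps, all other modes together take back 5.5 kcal/mol.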